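Student: When somebody quotes the barrier for this azide adding to this enal, which number do they mean?

Tutor: Look at the drawn structures before any number. The azide `N#CC[N:8]=[N+:4]=[N-:2]` carries a cyanomethyl group on N8, and N2 is its free end with the formal negative charge. The alkene `C/[CH:1]=[CH:5]/C=O` has a methyl group on C1 and the aldehyde group on C5. In the step, N8-C1 forms and N2-C5 forms, so a ring closes, and the product is `C[C@@H]1[C@@H](C=O)N=NN1CC#N`. The reacting atoms form a ring of five atoms at the transition state, and there the aldehyde's carbonyl group is s-cis to the reacting C1-C5 double bond.

A forecaster who saw only the structures reasoned that an azide must bend a good deal before it can add. It reasoned that the azide is a poor partner in both directions of electron flow, so the climb should be a demanding one. The forecaster thought the conjugated aldehyde would ease this only moderately, and that the cyanomethyl group would help little. The forecaster judged the s-cis form of the enal to be slightly less stable than the other rotamer, which it thought would add a bit to the climb. For the reaction energy it expected a release of energy from two pi bonds turning into two sigma bonds. It expected that release to be tempered, since the forecaster pictured weak nitrogen-nitrogen bonds in the ring and a loss of the azide's delocalisation.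

Now a convention is needed: energies are given in electronic energy at ωB97M-V/def2-TZVP//B3LYP-D3(BJ)/def2-SVP in the gas phase, unless something else is named, and a barrier is counted from the separated molecules. For the saddle point the calculation gives a barrier of 17.0 kcal/mol in electronic energy above the separated molecules at ωB97M-V/def2-TZVP//B3LYP-D3(BJ)/def2-SVP in the gas phase. The blind forecast of 22.5 kcal/mol for the barrier in electronic energy above the separated molecules at ωB97M-V/def2-TZVP//B3LYP-D3(BJ)/def2-SVP in the gas phase came out 5.5 kcal/mol too high. The product side comes with a reaction energy of -29.3 kcal/mol in electronic energy between the separate, relaxed molecules of the two sides at ωB97M-V/def2-TZVP//B3LYP-D3(BJ)/def2-SVP in the gas phase. On that quantity, the blind forecast of -21.0 kcal/mol for the reaction energy in electronic energy between the separate, relaxed molecules of the two sides at ωB97M-V/def2-TZVP//B3LYP-D3(BJ)/def2-SVP in the gas phase came out 8.3 kcal/mol too high.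

The starting point of the count is the next thing to vary. The two partners can form a complex, and the same saddle point then has a barrier of 22.0 kcal/mol in electronic energy above the complex of the two partners at ωB97M-V/def2-TZVP//B3LYP-D3(BJ)/def2-SVP in the gas phase.

Then the level of theory, with the geometries left as they are: on the geometries optimised at B3LYP-D3(BJ)/def2-SVP, the saddle point's and those of the minima on both sides, the barrier in electronic energy above the separated molecules in the gas phase comes to 11.1 kcal/mol at B3LYP-D3(BJ)/def2-SVP, 13.8 kcal/mol at M06-2X/6-31G(d), 19.3 kcal/mol at M06-2X/def2-TZVP, 14.9 kcal/mol at PBE0-D3(BJ)/def2-TZVP and 17.0 kcal/mol at ωB97M-V/def2-TZVP. Against the geometry's own level, set against B3LYP-D3(BJ)/def2-SVP, M06-2X/def2-TZVP//B3LYP-D3(BJ)/def2-SVP raises the barrier, counted from the separated molecules, by 8.1 kcal/mol, both in electronic energy in the gas phase. In the same comparison, set against B3LYP-D3(BJ)/def2-SVP, PBE0-D3(BJ)/def2-TZVP//B3LYP-D3(BJ)/def2-SVP raises the barrier, counted from the separated molecules, by 3.8 kcal/mol, both in electronic energy in the gas phase.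

The medium comes at the end. For acetonitrile, going from the gas phase to the SMD (solvation model based on density) continuum model of acetonitrile at B3LYP-D3(BJ)/def2-SVP, in electronic energy, raises the barrier, counted from the separated molecules, by 1.3 kcal/mol. For toluene, going from the gas phase to the SMD (solvation model based on density) continuum model of toluene at B3LYP-D3(BJ)/def2-SVP, in electronic energy, moves the barrier, counted from the separated molecules, by 0.3 kcal/mol, which counts as about the same.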